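`COC(=O)[CH:9]=[N+:2]=[N-:6].C/[N:8]=[CH:7]/CCC#N`

Look for C9-C7 and N6-N8 in `COC(=O)[CH:9]=[N+:2]=[N-:6].C/[N:8]=[CH:7]/CCC#N>>COC(=O)[C@@H:9]1[N:2]=[N:6][N:8](C)[C@H:7]1CCC#N`: what has to be made here, and what has to be broken? The step drawn here, read from left to right, is a 1,3-dipolar cycloaddition of a diazo compound to an imine.

Start with the left-hand side, and you will see what you are holding. The first molecule, `COC(=O)[CH:9]=[N+:2]=[N-:6]`, is the diazo compound. Its carbon C9 carries one hydrogen and a methyl ester group, and it is doubly bonded to N2, which bears the formal plus charge. N2 is doubly bonded in turn to the terminal nitrogen N6, which bears the formal minus charge. The second molecule, `C/[N:8]=[CH:7]/CCC#N`, is the imine. Its carbon C7 carries one hydrogen and a chain of two methylene groups that ends in a cyano group, and it is doubly bonded to N8, which carries a methyl group.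

What gets made? Two bonds form: C9-C7, from carbon to carbon, and N6-N8, from nitrogen to nitrogen. What gets broken? No bond breaks outright. C9-N2 drops to a single bond, and C7-N8 drops to a single bond. N2-N6 is drawn as a double bond on both sides of the arrow. Where are the formal charges now? You see none in the product, `COC(=O)[C@@H:9]1[N:2]=[N:6][N:8](C)[C@H:7]1CCC#N`. What is new there is a ring, closed by the two new bonds and running C9, N2, N6, N8, C7. C9 and C7 are both drawn as stereocentres. And the transition state? There the reacting atoms form a ring of five atoms, with the ester's carbonyl group turned s-trans to the C9-N2 bond beside it.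

The geometries come from B3LYP-D3(BJ)/def2-SVP; the barriers, electronic energies in the gas phase, count from the separated molecules. Between B3LYP-D3(BJ)/def2-SVP and ωB97M-V/def2-TZVP this step's barrier moves by +3.3 kcal/mol: from 17.8 kcal/mol to 21.1 kcal/mol. Eight of ten of the 46 steps of its class computed alike show a move between +1.9 kcal/mol and +4.0 kcal/mol, with a median of +3.2 kcal/mol: this step lies inside that span. Add the class's median to a barrier at B3LYP-D3(BJ)/def2-SVP: in eight of ten or more of these steps the sum lay within 1.3 kcal/mol of the barrier at ωB97M-V/def2-TZVP; on a next step of the class allow for as much. This step's own sum, 21.0 kcal/mol, misses its barrier at ωB97M-V/def2-TZVP by 0.1 kcal/mol: within the allowance; without the median added the miss is 3.3 kcal/mol; this step is itself among the 46 steps counted.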